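On seeing `CC(=O)[C:7]#[N+:5][N-:9]C.CO[C:8](C)=[CH2:3]>>CO[C@@:8]1(C)[N:9](C)[N:5]=[C:7](C(C)=O)[CH2:3]1` the forecaster reasoned that two things needed settling: how far each new bond would have come at the saddle and how high that saddle would lie. The step drawn here, read from left to right, is a 1,3-dipolar cycloaddition of a nitrile imine to an alkene. To be exact about who is who, partner A is `C[N-:9][N+:5]#[C:7]C(C)=O`, which bears N5, C7 and N9, and partner B is `[CH2:3]=[C:8](C)OC`, which bears C3 and C8. Partner A carries an acetyl group on C7 and a methyl group on N9, with N5 between them. Partner B has a methylene end at C3, and its C8 bears a methoxy group and a methyl group. As drawn, C7-C3 and N9-C8 form, C3-C8 drops to a single bond, C7-N5 drops to a double bond, and a five-membered ring closes.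

What can the structures alone say on those two matters? The forecaster reasoned that the acetyl group would pull density out of the nitrile imine and make C7 electrophilic. It reasoned that the methoxy group would push density into C3. The forecaster concluded that C7-C3 should be the main interaction and should lead. It argued that C8 could carry the positive charge as C3 gave density to C7. The forecaster expected N9-C8 to lag and to stay long at the saddle. The forecaster judged that this match and a reactive dipole should ease the climb from the complex. Both new bonds would still be long against the product at the saddle, and the forecaster concluded that the transition state should be early.

What, then, has to be looked at? The distances come before anything else can be asked. The ring closes with C7-C3 at 1.51 Å at the product end of the path, and the saddle shows C7-C3 at 2.29 Å at the transition state. The forecast of 2.18 Å for C7-C3 turned out 0.11 Å too short, which counts as a hit. The other ring bond has N9-C8 at 1.48 Å at the product end of the path and N9-C8 at 2.71 Å at the transition state. The forecast of 2.60 Å for N9-C8 turned out 0.11 Å too short, which counts as a hit.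

A distance says nothing directly about how much bond stands there, so that needs its own measure. By bond order is meant the Wiberg bond order in the IAO basis, by charge the IAO charge, at B3LYP-D3(BJ)/def2-SVP. The two new contacts come to C7-C3 with a bond order of 0.25 at the transition state and N9-C8 with a bond order of 0.09. Among the bonds already present in the partners, the saddle has C7-N5 with a bond order of 1.94, C3-C8 with a bond order of 1.59 and N9-N5 with a bond order of 1.52. How far along the way does that place each new bond? C7-C3 stands at 25% of its change in bond order, and N9-C8 stands at 9% of its change in bond order. The two forming bonds have made 17% of their change in bond order on average, and the blind forecast that the transition state would be early holds: the saddle point is early.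

That leaves the energies, and a sceptic wants their terms fixed before trusting any of them. Unless the sentence names something else, read every energy as electronic energy at ωB97M-V/def2-TZVP on geometries from B3LYP-D3(BJ)/def2-SVP in the gas phase and every barrier as measured from the complex of the two partners. What lies at the far end of the path? The calculation places there a -62.3 kcal/mol reaction energy in electronic energy between the minima at the two ends of the path at ωB97M-V/def2-TZVP//B3LYP-D3(BJ)/def2-SVP in the gas phase. And what does reaching the saddle cost each partner, and what comes back between them? The 13.5 kcal/mol of electronic energy to distort partner A, the 3.7 kcal/mol of electronic energy to distort partner B and the electronic interaction energy of -13.6 kcal/mol between them add up to the barrier of 3.6 kcal/mol in electronic energy above the separated molecules at B3LYP-D3(BJ)/def2-SVP in the gas phase. One height remains to be asked for, the one counted from the complex. For that start the calculation has a barrier that comes to 13.9 kcal/mol in electronic energy above the complex of the two partners at ωB97M-V/def2-TZVP//B3LYP-D3(BJ)/def2-SVP in the gas phase. The blind forecast of 9.5 kcal/mol for the barrier in electronic energy above the complex of the two partners at ωB97M-V/def2-TZVP//B3LYP-D3(BJ)/def2-SVP in the gas phase turned out 4.4 kcal/mol too low.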